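Before any energy, what do the drawings fix? The chloro member joins the five-membered ring `ClC1=CCC=C1` to ethylene, `C=C`, and the methyl member joins `CC1=CCC=C1` to the same partner. With labels on the reacting atoms, the chloro reaction is `Cl[C:2]1=[CH:1]C[CH:6]=[CH:7]1.[CH2:9]=[CH2:5]>>Cl[C:2]1=[CH:7][C@@H:6]2C[C@H:1]1[CH2:9][CH2:5]2`. Two bonds form, C1-C9 and C6-C5, and the reacting atoms make a ring of six atoms at the transition state. In the drawn product C2-C7 is the double bond, while C1-C2, C7-C6 and C9-C5 are single. The one thing changed is the group on C2: chlorine in one member, methyl in the other. C2 takes no new partner, yet it is bonded directly to C1, an atom that gains a bond.

What should such a swap do to the barrier? The forecaster reasoned that a group on C2 would act through the electrons of the diene. It reasoned that ethylene would offer no strong polarization to exploit. The forecaster expected methyl to be a mild donor that would raise the occupied pi system and shave the barrier. The forecaster expected chlorine to pull density away inductively and push some back through its lone pairs, ending close to neutral or slightly deactivating. The forecaster concluded that the methyl member would have the lower barrier by a clear gap.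

What follows is electronic energy at ωB97M-V/def2-TZVP on geometries from B3LYP-D3(BJ)/def2-SVP in the gas phase wherever nothing else is named, with each barrier counted from the separated molecules. On the direction of the effect, the blind forecast that the methyl member would have the lower barrier does not hold: the barrier in electronic energy above the separated molecules at ωB97M-V/def2-TZVP//B3LYP-D3(BJ)/def2-SVP in the gas phase for the methyl member, 18.8 kcal/mol, is higher than that for the chloro member, 17.6 kcal/mol. The blind forecast of 1.2 kcal/mol for the gap by which the methyl member would lie below the other, both barriers taken in electronic energy above the separated molecules at ωB97M-V/def2-TZVP//B3LYP-D3(BJ)/def2-SVP in the gas phase, came out 2.4 kcal/mol too large. In the calculation, the barrier in electronic energy above the separated molecules at ωB97M-V/def2-TZVP//B3LYP-D3(BJ)/def2-SVP in the gas phase of the chloro member lies 1.2 kcal/mol below that of the methyl member.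

What has to be looked at next is the transition state of each member. Bond orders are Wiberg bond orders in the IAO basis, at B3LYP-D3(BJ)/def2-SVP. The group stands beside C1. Does C1-C9, the bond nearest the group, stand apart from C6-C5 in either member? At the transition state of the chloro member, C1-C9 and C6-C5 are about equally far along; at the transition state of the methyl member, C1-C9 and C6-C5 are about equally far along. And what of the progress of each forming bond, and the evenness of the two, set member against member? The two members are about the same in the mean share of their change in bond order that the two forming bonds have made, the share of its change in bond order that C1-C9 has made, the share of its change in bond order that C6-C5 has made and the synchronicity, all at the transition state.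

Where on the path does each saddle point lie? The transition state is early in both members. Where does each step end? The reaction energy in electronic energy between the separate, relaxed molecules of the two sides at ωB97M-V/def2-TZVP//B3LYP-D3(BJ)/def2-SVP in the gas phase for the methyl member, -31.5 kcal/mol, and that for the chloro member, -32.1 kcal/mol, are about the same.

The last thing to check is the pair of barriers on the method that supplied the geometries. The barrier in electronic energy above the separated molecules at B3LYP-D3(BJ)/def2-SVP in the gas phase for the chloro member, 12.4 kcal/mol, is lower than that for the methyl member, 13.7 kcal/mol.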